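An amino group, a hydroxy group and a nitrogen with a methylene end all sit on or next to the reacting atoms of this step, as you can read from the drawing: `C=N/[CH:5]=[C:1](/[C:7](=C)O)[NH2:6]>>C=N[CH:5]([C:7](=C)O)[C-:1]=[NH2+:6]`. What changes in this step is this: a carbon-carbon bond forms, a carbon-carbon bond breaks, a carbon-nitrogen single bond becomes a double bond and a carbon-carbon double bond becomes a single bond; the class of this step holds steps that start from one molecule, taken from a public data set and computed anew, that share one pattern of such changes with it. Of a structure only the changing bonds, and which of them have an atom in common, decide on membership; 10 non-hydrogen atoms is the largest member's size.

What is the reactant? It is one open chain with no ring, and you can read it from a methylene end. That methylene carbon is double-bonded to a nitrogen, and this nitrogen is single-bonded to C5, which carries one hydrogen. C5 is double-bonded to C1. C1 bears the amino nitrogen N6, with its two hydrogens, and also C7. And C7? It has a hydroxy group and a double bond to a second methylene end. Which atoms does the step touch? You have four labelled ones: C1, C5, C7 and N6. C7-C1 breaks and C7-C5 forms. C1-C5 drops to a single bond, and C1-N6 rises to a double bond. At the saddle point C1, C5 and C7 make a three-membered ring, and N6 lies outside it. What is new in the product? C5 now bears C7 beside its nitrogen, its hydrogen and C1, four neighbours in all. C1 has two neighbours, C5 and N6, and carries a formal negative charge, while N6 carries a formal positive charge.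

The two barriers told here count from the minimum at the reactant end of the path; in this class one molecule passes through the saddle point; all at B3LYP-D3(BJ)/def2-SVP, geometries and harmonic frequencies too, as an ideal gas at 298.15 K and 1 atm. A free energy of activation holds more than the electronic barrier: the changes in zero-point energy and thermal enthalpy, and the entropy change times minus the temperature. In electronic energy the barrier is 79.0 kcal/mol, in free energy 76.6 kcal/mol: this step's correction comes to -2.4 kcal/mol. Counted over 110 of the class's steps, the correction has a median of -1.6 kcal/mol; the middle four fifths reach from -2.5 kcal/mol to -0.8 kcal/mol; the step told here lies inside that range. With 1.6 kcal/mol taken off, the electronic barrier met the barrier in free energy within 0.9 kcal/mol in at least four of five counted steps; the same serves for a further step of the class. Here: 77.4 kcal/mol with the median correction, 76.6 kcal/mol by the calculation: 0.8 kcal/mol apart, inside the margin.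

How often such an estimate holds was counted on some computed cases of the class; for further cases it may hold less often.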